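Student: What happens, bond by bond, when this diazo compound meets this alkyne?

Tutor: Let us take it slowly and begin with the drawing, because everything else hangs on it: `[CH2:3]=[N+:2]=[N-:6].CC[C:5]#[C:8]C>>CC[C:5]1=[C:8](C)[N:6]=[N:2][CH2:3]1`. On the left stands `[CH2:3]=[N+:2]=[N-:6]`, a chain of three atoms. C3 is a methylene end with two hydrogens, N2 sits in the middle with the formal positive charge, and N6 is the other end with the formal negative charge. Next to it stands `CC[C:5]#[C:8]C`. Its triple bond joins C5 and C8. C5 carries an ethyl group, C8 carries a methyl group, and neither carbon has a hydrogen.

Now compare the two sides. The product `CC[C:5]1=[C:8](C)[N:6]=[N:2][CH2:3]1` is a ring of five atoms, and the ethyl group and the methyl group stay where they were. Two bonds form, C3-C5 and N6-C8, so both ends of the chain end up joined to the two alkyne carbons. C3-N2 drops to a single bond. C5-C8, drawn triple on the left, is drawn double in the ring.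

As drawn, from left to right, this step is a 1,3-dipolar cycloaddition of a diazo compound to an alkyne.

Two conventions will help us read the path. Unless something else is named, an energy here is an electronic energy at B3LYP-D3(BJ)/def2-SVP in the gas phase and a barrier is counted from the complex of the two partners. The bond orders are of Wiberg's kind, in the IAO basis and the charges are IAO charges.

Now let us walk along the path, keeping our eyes on two pairs of atoms, C3 with C5 and N6 with C8. 24% into the stretch of the path in which the bonds change, the electronic energy at B3LYP-D3(BJ)/def2-SVP in the gas phase stands at 20.1 kcal/mol above the complex of the two partners; C3-C5 is 2.32 Å long (bond order 0.23), N6-C8 is 2.42 Å long (0.18).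

Where does the transition state lie? The transition state lies at 30% of the stretch of the path in which the bonds change.

And how high is that point? The step has a barrier of 20.6 kcal/mol above the complex of the two partners, in electronic energy at B3LYP-D3(BJ)/def2-SVP in the gas phase. Beside it stands a barrier of 22.8 kcal/mol above the complex of the two partners, in electronic energy at ωB97M-V/def2-TZVP//B3LYP-D3(BJ)/def2-SVP in the gas phase.

How far have the bond changes come there? Judged by how far the bond changes have come at the transition state, 26% on average (under 40% early, over 60% late), the transition state is early; the per cent of the stretch says where it lies on the way, which is another measure.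

The path has a single stage.

On the other side of the transition state, C3-C5 and N6-C8 are still the bonds to look at. 74% into the stretch of the path in which the bonds change, the electronic energy at B3LYP-D3(BJ)/def2-SVP in the gas phase stands at 12.3 kcal/mol below the complex of the two partners; C3-C5 is 1.67 Å long (bond order 0.90), N6-C8 is 1.92 Å long (0.74).

At 74% of that stretch the path is not yet at its end: the energy there lies 34.6 kcal/mol above the minimum at the product end of the path. The calculation gives a reaction energy of -46.9 kcal/mol between the minima at the two ends of the path, in electronic energy at B3LYP-D3(BJ)/def2-SVP in the gas phase.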